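`[N-:5]=[N+:1]=[O:8].CC(C)OC(=O)[CH:9]=[CH2:3]`

Notes to self: two bonds form here, O8-C9 and N5-C3, while O8-N1 drops to a single bond and C9-C3 drops to a single bond, across `[N-:5]=[N+:1]=[O:8].CC(C)OC(=O)[CH:9]=[CH2:3]>>CC(C)OC(=O)[C@H:9]1[O:8][N:1]=[N:5][CH2:3]1`. As drawn, from left to right, this step is a 1,3-dipolar cycloaddition of nitrous oxide to an alkene. Left side, two molecules. The three-atom chain runs N5, N1, O8, with double bonds drawn along it, a formal negative charge on the end atom N5 and a formal positive charge on the middle atom N1. O8 is the other end and carries no formal charge. The partner is isopropyl acrylate: C3 is a methylene end, doubly bonded to C9, and C9 carries one hydrogen and the ester group, whose carbonyl carbon is bonded directly to it and whose single-bonded oxygen bears the isopropyl group. Right side, one molecule: a five-membered ring, read C9, O8, N1, N5, C3 and back to C9, with one oxygen, two nitrogens and two carbons. N1 and N5 are drawn doubly bonded in it, and both formal charges are gone. C3 is now a ring methylene. C9 keeps its hydrogen and ester group and is drawn as a stereocentre with one configuration. All energies are electronic energies in the gas phase; reaction energies are differences between the separate, relaxed molecules of the two sides; only the level of the energy changes: the geometries are those of B3LYP-D3(BJ)/def2-SVP. This step's reaction energy is -0.5 kcal/mol at B3LYP/def2-SVP and -4.3 kcal/mol at B3LYP-D3(BJ)/def2-SVP: the reaction energy shifts by -3.8 kcal/mol. Over 152 counted steps of this class, shifts run from -6.3 kcal/mol to -3.9 kcal/mol in eight cases of ten, with a median of -5.1 kcal/mol; among those counted, this step lies over that span. For a further step of this class, take 5.1 kcal/mol off its reaction energy at B3LYP/def2-SVP to estimate the one at B3LYP-D3(BJ)/def2-SVP, allowing 1.2 kcal/mol (how far the span above reaches from its median); such a margin covers the move from one level to the other and says nothing of the error left at the second. Applied to this step, the rule turns -0.5 kcal/mol into -5.6 kcal/mol (less 5.1 kcal/mol), where B3LYP-D3(BJ)/def2-SVP gives -4.3 kcal/mol; the difference, 1.3 kcal/mol, is outside the margin.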